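`FC(F)(F)c1ccc([C:2](=[S:4])[O:6][c:7]2ccccc2)cc1`

The bond we have to make is C7-S4. The bond we have to break is C7-O6. The reaction on the board is `FC(F)(F)c1ccc([C:2](=[S:4])[O:6][c:7]2ccccc2)cc1>>FC(F)(F)c1ccc([C:2]([S:4][c:7]2ccccc2)=[O:6])cc1`. As drawn, from left to right, this step is a 1,3 shift of an aryl group from oxygen to sulfur in O-aryl thiono compounds.

Let us go through the drawing slowly, atom by atom, and take the left side of the arrow. C7 is the ring carbon of the plain phenyl group that carries a heteroatom, and that heteroatom is O6. O6 links C7 to C2. C2 holds S4 through a double bond, and its remaining bond goes to the other benzene ring, which bears the trifluoromethyl group para to C2. Now the right side. S4 stands between C2 and C7, and O6 is bound to C2 alone. So C7 has changed partner, from O6 to S4, and the ring on C7 goes with it. O6-C2 rises to a double bond, and C2-S4 drops to a single bond. C2 is bound to both O6 and S4 on both sides of the arrow; what differs is the bond to C7 and the order of the two bonds at C2. The trifluoromethyl group and the ring that carries it look the same on both sides, and we leave them off the board from here on.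

Let us fix our terms. The setting, unless another is named: electronic energy, B3LYP-D3(BJ)/def2-SVP, the gas phase, with a barrier measured from the minimum at the reactant end of the path. Bond orders are Wiberg bond orders in the IAO basis and charges are IAO charges. Along the path the bonds change in one stage.

We keep our eyes on C7 and on its distances to S4 and O6, and we read them at two places along the path. In the calculation, the point at 1% of the stretch of the path in which the bonds change has an electronic energy at B3LYP-D3(BJ)/def2-SVP in the gas phase of 17.0 kcal/mol above the minimum at the reactant end of the path, with 2.60 Å for C7-S4 (bond order 0.06), 1.47 Å for C7-O6 (0.90).

How high does the path go? The calculation arrives at a barrier of 42.3 kcal/mol at B3LYP-D3(BJ)/def2-SVP in the gas phase, in electronic energy, above the minimum at the reactant end of the path. Beside it stands a barrier of 43.8 kcal/mol at ωB97M-V/def2-TZVP//B3LYP-D3(BJ)/def2-SVP in the gas phase, in electronic energy, above the minimum at the reactant end of the path.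

Where does the transition state lie? Judged by how far the bond changes have come at the transition state, 54% on average (under 40% early, over 60% late), the transition state is central; the per cent of the stretch says where it lies on the way, which is another measure. 49% of the stretch of the path in which the bonds change lies before the transition state.

What do C7-S4 and C7-O6 look like at that place? Here, the point at 49% of the stretch of the path in which the bonds change has an electronic energy at B3LYP-D3(BJ)/def2-SVP in the gas phase of 42.3 kcal/mol above the minimum at the reactant end of the path, with 2.30 Å for C7-S4 (bond order 0.53), 1.88 Å for C7-O6 (0.42).

The point at 49% of that stretch is not the path's end: its energy stands 51.3 kcal/mol above the minimum at the product end of the path. For the step as drawn we have a reaction energy of -9.0 kcal/mol at B3LYP-D3(BJ)/def2-SVP in the gas phase, in electronic energy, between the minima at the two ends of the path.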